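Start with what the forecaster had in front of it: the two structures, the bonds that change, the level, the medium and the question asked. It had no number from the calculation, and neither do you yet. You get the same view now: `Clc1cccc([C:7]#[N+:1][O-:9])c1.C[C:3]#[CH:6]>>C[c:3]1[o:9][n:1][c:7](-c2cccc(Cl)c2)[cH:6]1`.

The step drawn here, read from left to right, is a 1,3-dipolar cycloaddition of a nitrile oxide to an alkyne.

Partner A is `[O-:9][N+:1]#[C:7]c1cccc(Cl)c1`, which bears N1, C7 and O9, and partner B is `[CH:6]#[C:3]C`, which bears C3 and C6.

What can you read off the drawing? C7, N1 and O9 stand in a row, with a formal plus charge on N1 and a formal minus charge on O9. C7 also carries the chlorinated benzene ring. C3 and C6 share the triple bond of partner B, where C6 bears the hydrogen and C3 bears the methyl group. C7-C6 forms and O9-C3 forms, and the product holds a ring of five atoms: O9, N1, C7, C6 and C3. Both triple bonds of the drawing are gone from the product as drawn.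

What would someone with only this drawing say? The forecaster reasoned that the carbon-carbon bond would be further formed at the saddle point, since its two centres looked more polarizable and better matched in their orbitals. It reasoned that the carbon-oxygen bond would trail, since the oxygen end looked harder and C3 carried the methyl group. It guessed one distance for each new bond, with the carbon-oxygen contact clearly the longer one.

And the height of the barrier? The forecaster thought that alkynes would be somewhat less reactive partners than alkenes. It reasoned that the methyl group would add slightly to the barrier, and that the chlorine on the ring would have only a small effect. It guessed one figure for the climb from the complex of the partners.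

Last comes the look of the saddle point. The forecaster argued that the step should be strongly exothermic, so the saddle point should lie early. It pictured neither new bond close to its final length at that point.

Now the calculation. The path runs in one stage, and its saddle point has a single imaginary frequency of 432i cm-1. The reacting atoms form a ring of five atoms there.

What about the carbon-carbon contact? The optimised structure has a C7-C6 distance of 2.21 Å at the transition state. The forecast of 2.20 Å for C7-C6 turned out 0.01 Å too short, which counts as a hit.

And the carbon-oxygen contact? The same structure has an O9-C3 distance of 2.42 Å. The forecast of 2.60 Å for O9-C3 turned out 0.18 Å too long.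

For scale, look at the other end of the path, where you find a C7-C6 distance of 1.43 Å at the product end of the path and an O9-C3 distance of 1.35 Å.

Bond orders give you a second measure, and the charges are IAO charges and the bond orders are of Wiberg's kind, in the IAO basis, at B3LYP-D3(BJ)/def2-SVP. How far have the new bonds come? The saddle point carries a C7-C6 bond order of 0.27 at the transition state and an O9-C3 bond order of 0.17. The two forming bonds have made 18% of their change in bond order on average. The blind forecast that the transition state would be early holds: the saddle point is early.

What about the sequence along the path? Along the path C7-C6 changes before O9-C3. Look also at the motion across the saddle point: C7-C6 makes up 69% of the stretching of the two forming bonds in the imaginary mode, and O9-C3 makes up 31% of the stretching of the two forming bonds in the imaginary mode.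

Before you read any energy, fix the convention: unless something else is named, an energy here is an electronic energy at ωB97M-V/def2-TZVP on geometries from B3LYP-D3(BJ)/def2-SVP in the gas phase and a barrier is counted from the complex of the two partners. Which frontier pair lies closer? The gap from the HOMO of partner B to the LUMO of partner A at B3LYP-D3(BJ)/def2-SVP, 5.5 eV, is smaller than the gap from the HOMO of partner A to the LUMO of partner B at B3LYP-D3(BJ)/def2-SVP, 8.0 eV. As for charge, partner A has taken up 0.03 e of charge at the transition state, and partner B has given up 0.03 e of charge at the transition state.

Over the whole path the calculation gives a reaction energy of -82.2 kcal/mol at ωB97M-V/def2-TZVP//B3LYP-D3(BJ)/def2-SVP in the gas phase, in electronic energy, between the minima at the two ends of the path. What does it cost to reach the saddle point, part by part? The electronic distortion energy of partner B at B3LYP-D3(BJ)/def2-SVP in the gas phase, 5.5 kcal/mol, is smaller than that of partner A, 16.9 kcal/mol. Against that cost stands an electronic interaction energy of -12.0 kcal/mol between the two distorted partners at the transition state at B3LYP-D3(BJ)/def2-SVP in the gas phase.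

How high is the barrier across the methods used? On the geometries optimised at B3LYP-D3(BJ)/def2-SVP, the saddle point's and those of the minima on both sides, the barrier in electronic energy above the complex of the two partners in the gas phase comes to 16.7 kcal/mol at B3LYP-D3(BJ)/def2-SVP, 16.4 kcal/mol at B3LYP/6-31G(d), 16.6 kcal/mol at PBE0-D3(BJ)/def2-SVP, 19.5 kcal/mol at ωB97X-D/6-311+G(d,p) and 18.6 kcal/mol at ωB97M-V/def2-TZVP. The blind forecast of 14.0 kcal/mol for the barrier in electronic energy above the complex of the two partners at ωB97M-V/def2-TZVP//B3LYP-D3(BJ)/def2-SVP in the gas phase turned out 4.6 kcal/mol too low.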